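The bonds we have to make stand in `c1csc([C:6]#[N+:9][O-:3])c1.CS[C:7]#[C:2]C>>CS[c:7]1[o:3][n:9][c:6](-c2cccs2)[c:2]1C`: C6-C2 forms and O3-C7 forms, and no bond of the drawing breaks. The new bonds close a five-membered ring in the product as drawn.

The step drawn here, read from left to right, is a 1,3-dipolar cycloaddition of a nitrile oxide to an alkyne. Partner A is `[O-:3][N+:9]#[C:6]c1cccs1`, which bears O3, C6 and N9, and partner B is `C[C:2]#[C:7]SC`, which bears C2 and C7.

Let us look at what sits on the reacting atoms. In partner A, C6 carries a thiophene ring and a triple bond to N9, and N9 carries O3 through a single bond. N9 has a formal positive charge and O3 a formal negative charge. In partner B, C2 and C7 share a triple bond; C7 bears a methylthio group and C2 a methyl group.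

So several things are open on the board. Where between reactants and product does the transition state lie? Which partner hands electrons to which? What does it cost to bend the two molecules into shape?

We start with the geometry. The optimised saddle point has lengths of 2.22 Å for C6-C2 and 2.48 Å for O3-C7 at the transition state. The path closes with C6-C2 at 1.44 Å at the product end of the path and O3-C7 at 1.35 Å.

By bond order is meant the Wiberg bond order in the IAO basis, by charge the IAO charge, at B3LYP-D3(BJ)/def2-SVP. How far has each new bond come, and in what sequence? The computed structure has a C6-C2 bond order of 0.26 at the transition state and an O3-C7 bond order of 0.16. C6-C2 stands at 22% of its change in bond order, and O3-C7 stands at 14% of its change in bond order. Along the path C6-C2 changes before O3-C7. Is there a resting point along the way? The path has a single stage.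

What of the bonds already present in the two molecules? At the saddle point we read a C6-N9 bond order of 2.04 at the transition state, an N9-O3 bond order of 1.42 and a C2-C7 bond order of 2.44. And the place on the path? This is an early transition state.

Now we turn to energies. Here the level is ωB97M-V/def2-TZVP//B3LYP-D3(BJ)/def2-SVP in the gas phase, energies are told in electronic energy and a barrier is measured from the separated molecules, save where something else is named.

On the question of electrons, the gap from the HOMO of partner B to the LUMO of partner A at B3LYP-D3(BJ)/def2-SVP, 4.1 eV, is smaller than the gap from the HOMO of partner A to the LUMO of partner B at B3LYP-D3(BJ)/def2-SVP, 6.5 eV. In the calculation, partner B has given up 0.05 e of charge at the transition state.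

How high is the climb? We arrive at a barrier that comes to 16.0 kcal/mol in electronic energy above the separated molecules at ωB97M-V/def2-TZVP//B3LYP-D3(BJ)/def2-SVP in the gas phase.

What goes into the climb, then, on the side of shape? The electronic distortion energy of partner A at B3LYP-D3(BJ)/def2-SVP in the gas phase, 17.0 kcal/mol, is larger than that of partner B, 8.9 kcal/mol. Against this cost stands an electronic interaction energy of -14.9 kcal/mol between the two distorted partners at the transition state at B3LYP-D3(BJ)/def2-SVP in the gas phase. The 17.0 kcal/mol of electronic energy to distort partner A, the 8.9 kcal/mol of electronic energy to distort partner B and the electronic interaction energy of -14.9 kcal/mol between them add up to the barrier of 11.0 kcal/mol in electronic energy above the separated molecules at B3LYP-D3(BJ)/def2-SVP in the gas phase.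

Where does the step end? The calculation places the end of the step at a -82.7 kcal/mol reaction energy in electronic energy between the separate, relaxed molecules of the two sides at ωB97M-V/def2-TZVP//B3LYP-D3(BJ)/def2-SVP in the gas phase.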